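At the reactant end of the path every bond still stands as drawn in the starting heterocycle, `CCC[CH2:5][c:1]1[n:4][o:7][c:8](=O)[o:9]1`. The reaction as drawn is `CCC[CH2:5][c:1]1[n:4][o:7][c:8](=O)[o:9]1>>CCC[CH2:5][N:4]=[C:1]=[O:9].O=[C:8]=[O:7]`, which turns that one molecule into two: the isocyanate `CCCCN=C=O` and carbon dioxide, `O=C=O`.

The step drawn here, read from left to right, is a loss of carbon dioxide from a dioxazolone to an isocyanate (the Lossen type).

Go through the starting material atom by atom, the way you check a substrate before you plan with it. Its ring has five atoms: C1, N4, O7, C8 and O9, joined in that order and closed by the bond from O9 back to C1. C1 is the ring carbon that carries the alkyl group, an unbranched butyl chain attached through its methylene carbon C5. The two hydrogens on C5 stay on it, and the three carbons further out along the chain have no bond on the list of changes. C8 carries a carbonyl oxygen outside the ring, and it also has the two ring oxygens O7 and O9 as neighbours, so C8 is at the oxidation level of a carbonate carbon. That carbonyl oxygen has no label and stays on C8 throughout. N4 stands between C1 and O7 and carries no group of its own. O7 and O9 carry none either.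

Now the bonds, read straight from the two sides of the drawing. C5-N4 forms, and it is the one new bond between atoms that were apart in the reactant. C5-C1 breaks, so the butyl chain leaves carbon and ends up on nitrogen. N4-O7 breaks and C8-O9 breaks, which cuts the ring on two sides and divides it into two fragments. One fragment holds N4, C1 and O9, still linked in that sequence. C1-O9 rises to a double bond, and this fragment, with the chain now on N4, is the isocyanate. The other fragment holds O7, C8 and the carbonyl oxygen. O7-C8 rises to a double bond, and this fragment departs as carbon dioxide. That makes four bonds that form or break in the one step: C5-N4, C5-C1, N4-O7 and C8-O9.

How far a bond has come means the share that it has made of its change in Wiberg bond order between the path's two ends; energies are electronic, at B3LYP-D3(BJ)/def2-SVP, in the gas phase, counted from the minimum at the reactant end of the path.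

The step has a barrier of 38.3 kcal/mol and a reaction energy of -43.8 kcal/mol.

The saddle point in numbers: C5-N4 2.21 Å (bond order 0.15), C5-C1 1.57 Å (bond order 0.82), N4-O7 1.93 Å (bond order 0.34) and C8-O9 2.19 Å (bond order 0.17).

The 65 steps of its class, computed alike, have a median of 45% for how far the four forming and breaking bonds have come at the saddle point, and eight of ten lie between 44% and 46%; here it is 46% on the mean: this step lies at the upper edge of that span.

Of these steps the half with a reaction energy of -46.0 kcal/mol or under has its saddle points at a median of 45%, the other half at 46%: in this class the two halves do not part clearly; this step is of the less downhill half.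

Beside two other classes computed alike, from the most downhill on, each with its median reaction energy and the median of how far the bonds have come at its saddle points: this step's own class, 65 steps: -46.0 kcal/mol, 45%; 90 steps of the kind a [3,3]-sigmatropic rearrangement of an allylic imidate to an amide (the Overman type): -19.1 kcal/mol, 45%; 58 steps of the kind a 1,5-electrocyclisation of a vinyldiazo compound to a 3H-pyrazole: -2.4 kcal/mol, 41%. At the more reliable ωB97M-V/def2-TZVP the median reaction energy for the 1,5-electrocyclisation of a vinyldiazo compound to a 3H-pyrazole would be about -9 kcal/mol in place of -2.4 kcal/mol.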